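At the saddle point of this step the reacting atoms form a ring of four: which atoms are they, and which bonds run between them? Take the reaction as drawn: `C[O:8][C:3]1(N)C[N:2](C)[CH:9]1C>>C[O:8][CH:9](C)[C:3]1(N)C[N:2]1C`. The class of this step gathers steps that start from one molecule, drawn from two public data sets and recomputed at one level, in each of which, as here, a carbon-nitrogen bond forms, a carbon-oxygen bond forms, a carbon-nitrogen bond breaks and a carbon-oxygen bond breaks. Of a structure only the changing bonds, and which of them have an atom in common, decide on membership; 9 non-hydrogen atoms is the largest member's size.

What is the reactant? It is a four-membered ring of three carbons and one nitrogen. N2 carries a methyl group and is bonded to C9 and to a methylene carbon; that methylene carbon is bonded to C3, and C3 is bonded to C9. C3 bears an amino group and a methoxy group, attached through O8, and has no hydrogen. C9 bears a methyl group and one hydrogen. Which bonds are lost? C3-O8 breaks, and C9-N2 breaks. Which bonds are new? C3-N2 forms, and C9-O8 forms. At the saddle point, then, the ring of the reacting atoms runs C3, N2, C9, O8 and back to C3. What does the product hold that is new? It has a three-membered ring of C3, N2 and the methylene carbon. C3 now bears the amino group and C9 as its substituents on that ring, and C9 bears the methoxy group, its methyl group and its hydrogen.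

In this class one molecule passes through the saddle point; its barriers here are measured from the minimum at the reactant end of the path, at B3LYP-D3(BJ)/def2-SVP, gas phase, on that level's own geometries and harmonic frequencies. The zero-point energy is the vibrational energy left at absolute zero; the saddle point's share less the starting point's is added to the electronic barrier. In electronic energy the barrier is 73.8 kcal/mol, with zero-point energy 69.8 kcal/mol: this step's correction comes to -4.0 kcal/mol. Four in five of 104 counted steps of the class show a correction from -4.6 kcal/mol to -2.8 kcal/mol, median -4.0 kcal/mol; this step's correction lies inside that range. To estimate a further step of this class, take 4.0 kcal/mol off its electronic barrier and expect to be within 1.2 kcal/mol, as for at least four in five counted steps. Here: 73.8 kcal/mol less 4.0 kcal/mol leaves 69.8 kcal/mol, against 69.8 kcal/mol computed: 0.0 kcal/mol apart, inside the margin.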